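`COC(=O)[C:3](C(C)=O)=[N+:2]=[N-:6].C/[CH:7]=[CH:8]\OC(F)(F)F`

C3, the diazo carbon of the first reactant, bears an ester group and an acetyl group, and it is joined to N2, which carries N6. The second reactant has a carbon-carbon double bond, C7-C8, with a methyl group on C7 and a trifluoromethoxy group on C8. The reaction as drawn is `COC(=O)[C:3](C(C)=O)=[N+:2]=[N-:6].C/[CH:7]=[CH:8]\OC(F)(F)F>>COC(=O)[C@@:3]1(C(C)=O)[N:2]=[N:6][C@@H:8](OC(F)(F)F)[C@H:7]1C`. As drawn, from left to right, this step is a 1,3-dipolar cycloaddition of a diazo compound to an alkene. Two bonds form, C3-C7 and N6-C8, and they close a ring of five atoms. C3-N2 and C7-C8 each drop to a single bond.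

From these structures, one would expect the ester and acetyl groups to make the dipole strongly electron-poor. The forecaster reasoned that the oxygen on C8 would push electron density onto C7. It also thought that the trifluoromethyl group would pull on that oxygen's lone pairs, which should keep the acceleration moderate. The forecaster expected the substituted carbons C3 and C7 to hinder the approach. The barrier should therefore lie somewhat below that of a plain alkene, but it should be lowered only moderately. For the overall energy, one would expect the exchange of two pi bonds for two sigma bonds to release much energy. The forecaster reasoned that the conjugation of the dipole with both carbonyl groups would be lost at C3. It expected eclipsing among the ring substituents to temper the release as well.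

For the energies that follow, the level is ωB97M-V/def2-TZVP//B3LYP-D3(BJ)/def2-SVP in the gas phase, the energies are given in electronic energy and a barrier is counted from the separated molecules, unless something else is named. The climb to the saddle point comes out as a barrier of 25.9 kcal/mol in electronic energy above the separated molecules at ωB97M-V/def2-TZVP//B3LYP-D3(BJ)/def2-SVP in the gas phase. The blind forecast of 17.0 kcal/mol for the barrier in electronic energy above the separated molecules at ωB97M-V/def2-TZVP//B3LYP-D3(BJ)/def2-SVP in the gas phase turned out 8.9 kcal/mol too low.

Other levels can be applied to the same structures: on the geometries optimised at B3LYP-D3(BJ)/def2-SVP, the saddle point's and those of the minima on both sides, the barrier in electronic energy above the separated molecules in the gas phase comes to 21.1 kcal/mol at B3LYP-D3(BJ)/def2-SVP, 25.6 kcal/mol at B3LYP-D3(BJ)/def2-TZVP, 24.0 kcal/mol at PBE0-D3(BJ)/def2-TZVP, 25.7 kcal/mol at ωB97X-D/6-311+G(d,p) and 25.9 kcal/mol at ωB97M-V/def2-TZVP. Set against the geometry's own level, from B3LYP-D3(BJ)/def2-SVP to B3LYP-D3(BJ)/def2-TZVP//B3LYP-D3(BJ)/def2-SVP the barrier, counted from the separated molecules, rises by 4.5 kcal/mol; both barriers are in electronic energy in the gas phase. A second shift belongs here: from B3LYP-D3(BJ)/def2-SVP to PBE0-D3(BJ)/def2-TZVP//B3LYP-D3(BJ)/def2-SVP the barrier, counted from the separated molecules, rises by 2.9 kcal/mol; both barriers are in electronic energy in the gas phase. The third comparison concerns a different functional and basis set: from B3LYP-D3(BJ)/def2-SVP to ωB97X-D/6-311+G(d,p)//B3LYP-D3(BJ)/def2-SVP the barrier, counted from the separated molecules, rises by 4.6 kcal/mol; both barriers are in electronic energy in the gas phase.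

Where the step leads is the last question. The step has a reaction energy that comes to -15.3 kcal/mol in electronic energy between the minima at the two ends of the path at ωB97M-V/def2-TZVP//B3LYP-D3(BJ)/def2-SVP in the gas phase. The geometry's own level gives a reaction energy that comes to -7.2 kcal/mol in electronic energy between the minima at the two ends of the path at B3LYP-D3(BJ)/def2-SVP in the gas phase. The calculation also yields a reaction energy that comes to -23.0 kcal/mol in electronic energy between the separate, relaxed molecules of the two sides at ωB97M-V/def2-TZVP//B3LYP-D3(BJ)/def2-SVP in the gas phase. The blind forecast of -28.0 kcal/mol for the reaction energy in electronic energy between the separate, relaxed molecules of the two sides at ωB97M-V/def2-TZVP//B3LYP-D3(BJ)/def2-SVP in the gas phase turned out 5.0 kcal/mol too low.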